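Notes on one double hydrogen transfer. The forecaster saw the structures, the bonds that change, the level and the medium. What it could not see: any number from the calculation. Partner A is `[H]/[N:8]=[CH:3]/C(C)(C)C`, which bears H3, C3, H8 and N8, and partner B is `[CH2:1]=[CH:4]O`, which bears C1 and C4. Reading the drawings: C3 carries H3 and the tert-butyl group, N8 carries H8, and C1 and C4 are the two carbons of the double bond, with the hydroxyl group on C4. H3 moves to C4 and H8 moves to C1. Two bonds break, C3-H3 and N8-H8, and two form, C4-H3 and C1-H8. C3-N8 rises to a triple bond and C4-C1 drops to a single bond. The reacting atoms H3, C3, N8, H8, C1 and C4 make a ring of six atoms at the transition state.

Now the forecaster's line of thought. The forecaster reasoned that H8 should travel as the acidic hydrogen to the nucleophilic C1. It reasoned that H3 should travel as the hydridic hydrogen to the electrophilic C4. The forecaster argued that this pairing would lower the barrier. The new triple bond should make the step clearly exothermic and should pull the transition state toward the reactant side. The forecaster judged that breaking a robust carbon-hydrogen bond and stretching the double bond would keep the barrier from being small. It settled on one number for that barrier. The forecaster pictured H3 roughly midway between C3 and C4, and it guessed a length for each of those two bonds. The forecaster concluded that the transition state would be central overall.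

On to the calculation. Energies first: the level is M06-2X/def2-TZVP//B3LYP-D3(BJ)/def2-SVP in the gas phase and the energies are given in electronic energy, unless something else is named; a barrier is counted from the separated molecules. Keeping the structures of the saddle point and of the minima on both sides as B3LYP-D3(BJ)/def2-SVP gave them, the barrier in electronic energy above the separated molecules in the gas phase is 30.7 kcal/mol at B3LYP-D3(BJ)/def2-SVP, 40.0 kcal/mol at ωB97M-V/def2-TZVP and 39.7 kcal/mol at M06-2X/def2-TZVP. The blind forecast of 33.0 kcal/mol for the barrier in electronic energy above the separated molecules at M06-2X/def2-TZVP//B3LYP-D3(BJ)/def2-SVP in the gas phase was 6.7 kcal/mol too low. The step as a whole comes with a reaction energy in electronic energy between the separate, relaxed molecules of the two sides at M06-2X/def2-TZVP//B3LYP-D3(BJ)/def2-SVP in the gas phase that comes to -17.8 kcal/mol. Pulling the transition state apart into its two partners, the electronic distortion energy of partner A at B3LYP-D3(BJ)/def2-SVP in the gas phase, 47.7 kcal/mol, is larger than that of partner B, 18.0 kcal/mol. Between those two distorted partners there is an electronic interaction energy of -34.9 kcal/mol between the two distorted partners at the transition state at B3LYP-D3(BJ)/def2-SVP in the gas phase.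

Next, the motion itself. The transition state has a single imaginary frequency of 1320i cm-1, and the path runs in one stage.

Geometry, starting with the bond that H3 leaves. That bond comes with a C3-H3 distance of 1.11 Å at the reactant end of the path and a C3-H3 distance of 1.25 Å at the transition state. The forecast of 1.38 Å for C3-H3 was 0.13 Å too long. At the receiving carbon, the new bond comes with a C4-H3 distance of 1.11 Å at the product end of the path and a C4-H3 distance of 1.54 Å at the transition state. The forecast of 1.40 Å for C4-H3 was 0.14 Å too short. The other hydrogen, H8, starts out with an N8-H8 distance of 1.03 Å at the reactant end of the path and then has an N8-H8 distance of 1.39 Å at the transition state. Its new bond to carbon comes with a C1-H8 distance of 1.10 Å at the product end of the path and a C1-H8 distance of 1.30 Å at the transition state.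

Bond orders next: bond orders are Wiberg bond orders in the IAO basis and charges are IAO charges, at B3LYP-D3(BJ)/def2-SVP. Around H3, the transition state carries a bond order of 0.60 for C3-H3 at the transition state and a bond order of 0.33 for C4-H3. Around H8, it carries a bond order of 0.39 for N8-H8 and a bond order of 0.53 for C1-H8. The heavy atoms show a bond order of 2.26 for C3-N8 and a bond order of 1.30 for C4-C1. In terms of progress, C3-H3 stands at 35% of its change in bond order, and C4-H3 stands at 35% of its change in bond order. For the H8 pair, N8-H8 stands at 57% of its change in bond order, and C1-H8 stands at 55% of its change in bond order. Comparing one bond from each pair, at the transition state, C3-H3 is less advanced than C1-H8. The four forming and breaking bonds have made 46% of their change in bond order on average at the transition state. The blind forecast that the transition state would be central holds: the transition state is central.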